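`C[C:9](=[O:1])[C:5](c1ncco1)=[C:8]=[O:3].C1C[C:2](=[O:4])C1>>C[C:9]1=[C:5](c2ncco2)[C:8](=[O:3])[O:4][C:2]2(CCC2)[O:1]1`

`CC(=O)[C:5]([C:9](C)=[O:1])=[C:8]=[O:3].C1C[C:2](=[O:4])C1>>CC(=O)[C:5]1=[C:9](C)[O:1][C:2]2(CCC2)[O:4][C:8]1=[O:3]`

Taken from left to right as drawn, each of the two reactions is a [4+2] cycloaddition of an alpha-oxoketene with a carbonyl compound to a 1,3-dioxin-4-one.

Swap one group on C5 and you pass from the oxazol-2-yl member to the acetyl member: the oxazol-2-yl member has an oxazol-2-yl ring there, the acetyl member an acetyl group. On the left-hand side of each reaction stand two molecules. One is the ketene, where C5 is double-bonded to C8, C8 is double-bonded to O3, and C5 also carries the acetyl group made up of C9, O1 and a methyl. The other is cyclobutanone, with its carbonyl bond C2-O4 on the four-membered ring. On the right-hand side stands one molecule: a six-membered ring of C9, C5, C8, O4, C2 and O1, with C2 shared with the four-membered ring. Two bonds are new in both members: O1-C2 forms and C8-O4 forms. No bond is gone outright. C5-C8 drops to a single bond, O1-C9 drops to a single bond, C2-O4 drops to a single bond, and C9-C5 rises to a double bond. The changed group sits on C5 on both sides, directly on an atom whose bonds change. On the left-hand side, C5 is the ketene carbon joined to C8; on the right-hand side, C5 is a ring carbon and the group stands outside the ring.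

One definition serves both members: right-hand side less left-hand side, taken between the separate, relaxed molecules of the two sides; neither the kind of energy nor the medium changes: each number is an electronic reaction energy in the gas phase; which member has the lower, that is the more negative, reaction energy is said only for differences above 1.0 kcal/mol; the same structures, those optimised at B3LYP-D3(BJ)/def2-SVP, are used at both levels.

For the reaction energy at B3LYP-D3(BJ)/def2-SVP the calculation returns -30.8 kcal/mol for the oxazol-2-yl member and -30.0 kcal/mol for the acetyl member; the two differ by 0.8 kcal/mol: too close to call.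

Taken at B3LYP-D3(BJ)/def2-TZVP, the reaction energy is -22.6 kcal/mol in the oxazol-2-yl member's case and -21.1 kcal/mol in the acetyl member's; the difference comes to 1.5 kcal/mol, and the lower value belongs to the oxazol-2-yl member.

The acetyl member's reaction energy less the oxazol-2-yl member's equals the energy of an exchange on paper, in which the acetyl member's reaction runs forwards and the oxazol-2-yl member's backwards.

The oxazol-2-yl member's reaction energy shifts by +8.2 kcal/mol between B3LYP-D3(BJ)/def2-SVP and B3LYP-D3(BJ)/def2-TZVP; the acetyl member's shifts by +8.9 kcal/mol; that takes the difference from +0.8 kcal/mol to +1.5 kcal/mol: a change of 0.7 kcal/mol.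

For this class the count runs over 828 pairs, which draw on 470 reactions: the median shift of a reaction energy is 7.5 kcal/mol in size, the median change of a difference 0.5 kcal/mol; eight in ten differences change by 1.0 kcal/mol or less; ranking is possible at B3LYP-D3(BJ)/def2-SVP for 555 pairs: at B3LYP-D3(BJ)/def2-TZVP the ranking comes out the same in 506, opposite in none, too close to call in 49; this pair was itself counted for the class.

Given a further pair from this class, the difference at B3LYP-D3(BJ)/def2-SVP is kept as the estimate at B3LYP-D3(BJ)/def2-TZVP, with 1.0 kcal/mol either way covering eight cases out of ten; the lower member stays the lower in 506 of 555 pairs that can be ranked; for a single reaction energy the median shift is 7.5 kcal/mol: at least twice a difference's 0.5 kcal/mol; whether either level is right in itself, these counts do not say.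

Carried over unchanged, this pair's difference would be off by 0.7 kcal/mol, within the 1.0 kcal/mol allowed; at B3LYP-D3(BJ)/def2-SVP no lower member can be named, while at B3LYP-D3(BJ)/def2-TZVP the oxazol-2-yl member lies lower.

How often such an estimate holds was counted on some computed cases of the class; for further cases it may hold less often.

For steps of this kind the more reliable ωB97M-V/def2-TZVP puts the reaction energy about 6 kcal/mol lower than B3LYP-D3(BJ)/def2-TZVP does.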